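A: Take the groups around the reacting atoms in `C[C:10]#[N+:8][N-:3][C:1](c1cccnc1)=[C:5](C)[CH3:7]>>C/[CH:10]=[N:8]/[N:3]=[C:1](/c1cccnc1)[C:5](C)=[CH2:7]`. C10 carries a methyl group and a triple bond to N8. N3 bears the formal negative charge and is joined to C1, which holds a pyridine ring and a double bond to C5. C5 carries two methyl groups; C7 is the carbon of one of them, and H7 sits on C7.

B: Which bonds have to change?

A: H7-C10 forms and H7-C7 breaks. C7-C5 rises to a double bond, C1-N3 rises to a double bond, and C5-C1 drops to a single bond. N8-C10 is drawn double in the product. As drawn, from left to right, this step is a [1,6] shift of hydrogen from a methyl group, cis to the dipole on the far carbon of the vinyl group, to the nitrile carbon of an N-vinyl nitrile imine, giving an azine. This shift is one of two rival steps of this nitrile imine, and this calculation does not show it to beat the other, ring closure to a 4H-pyrazole.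

B: How long are the two bonds to H7 at the saddle point?

A: The optimised structure has H7-C10 at 1.41 Å and H7-C7 at 1.32 Å at the transition state. The ends of the path have H7-C7 measuring 1.11 Å at the reactant end of the path and H7-C10 measuring 1.11 Å at the product end of the path.

B: Which of the two has come further, and where between the ends does this structure lie?

A: The charges are IAO charges and the bond orders are of Wiberg's kind, in the IAO basis, at B3LYP-D3(BJ)/def2-SVP. H7-C10 has covered 43% of the way to its product bond order at the transition state, and H7-C7 has covered 45% of the way to its product bond order. At the transition state, H7-C7 and H7-C10 are about equally far along. This is a central transition state, and the path runs in one stage.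

B: What about the atoms between C7 and C10 at that point?

A: The chain shows C7-C5 with a bond order of 1.28 at the transition state, C1-N3 with a bond order of 1.28 and C5-C1 with a bond order of 1.41. Towards C10 it has N8-N3 with a bond order of 1.37 and N8-C10 with a bond order of 1.98.

B: Does H7 travel with a charge of its own?

A: In the calculation, H7 carries a charge of 0.13 e on H7 at the reactant end of the path and a charge of 0.12 e on H7 at the transition state.

B: What motion crosses the saddle point?

A: The structure has a single imaginary frequency of 1228i cm-1. There, H7-C10 makes up 51% of the stretching of the two forming and breaking bonds in the imaginary mode, and H7-C7 makes up 49% of the stretching of the two forming and breaking bonds in the imaginary mode.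

B: How high is the climb?

A: The setting, unless another is named: electronic energy, ωB97M-V/def2-TZVP//B3LYP-D3(BJ)/def2-SVP, the gas phase, with a barrier measured from the minimum at the reactant end of the path. The calculation gives a 21.5 kcal/mol barrier above the minimum at the reactant end of the path, in electronic energy at ωB97M-V/def2-TZVP//B3LYP-D3(BJ)/def2-SVP in the gas phase.

B: And where does the step end?

A: Computed, the step closes with a reaction energy that comes to -30.1 kcal/mol between the minima at the two ends of the path, in electronic energy at ωB97M-V/def2-TZVP//B3LYP-D3(BJ)/def2-SVP in the gas phase.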